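`O=[c:2]1[o:7][n:1][c:9](-[c:3]2ccc(Cc3ccccc3)nc2)[o:4]1`

You can read the groups straight off the drawing: C9 carries a pyridine ring through its carbon C3, and C2 carries a doubly bonded oxygen, in the step `O=[c:2]1[o:7][n:1][c:9](-[c:3]2ccc(Cc3ccccc3)nc2)[o:4]1>>O=[C:2]=[O:7].c1ccc(Cc2cc[c:3]([N:1]=[C:9]=[O:4])cn2)cc1`. As drawn, from left to right, this step is a loss of carbon dioxide from a dioxazolone to an isocyanate (the Lossen type).

What is the molecule on the left? It is one molecule made of three rings. Its five-membered ring runs C2, O7, N1, C9, O4 and back to C2. N1 bears no substituent in that ring, and its two neighbours are O7 and C9. C3 is a pyridine carbon with no hydrogen on it. On either side of C3 stands a ring carbon bearing hydrogen, and the pyridine nitrogen lies one carbon away on one side. Para to C3 sits a benzyl group, a methylene that links the pyridine to a phenyl ring.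

And on the right? You find two molecules. One is carbon dioxide, built from C2, O7 and the unlabelled oxygen. The other is the isocyanate, in which C3 of the pyridine carries the chain N1, C9, O4.

Which bonds are gone? Three bonds break: C3-C9, N1-O7 and C2-O4. Which bond is new? C3-N1 forms, as C3 passes from C9 to N1. What becomes of the ring's remaining single bonds? C9-O4 rises to a double bond, and O7-C2 rises to a double bond.

A reaction energy is the difference between the separate, relaxed molecules of the two sides; only the level of the energy changes: the geometries are those of B3LYP-D3(BJ)/def2-SVP; the energies are electronic, in the gas phase. This step's reaction energy is -39.6 kcal/mol at M06-2X/def2-TZVP and -37.9 kcal/mol at ωB97M-V/def2-TZVP: a shift of +1.7 kcal/mol. For this class (256 counted steps), shifts run from +1.4 kcal/mol to +1.9 kcal/mol in eight cases of ten, with a median of +1.6 kcal/mol; this step, one of those counted, lies inside that span. For a further step in this class, add 1.6 kcal/mol to its reaction energy at M06-2X/def2-TZVP to estimate the one at ωB97M-V/def2-TZVP, with a margin of 0.3 kcal/mol, as far as that span reaches from the median; what the margin covers is the shift's spread among the counted steps, not the error of either level. This step by the rule: -39.6 kcal/mol plus 1.6 kcal/mol comes to -38.0 kcal/mol; the calculation at ωB97M-V/def2-TZVP has -37.9 kcal/mol, a gap of 0.1 kcal/mol, inside the margin.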